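Two bonds have to be made in `CC[C:3]#[N+:6][O-:4].CO[C:5]#[C:8]C>>CC[c:3]1[n:6][o:4][c:8](C)[c:5]1OC`: C3-C5 and O4-C8. No bond has to break outright as drawn. I take that list and read the left partner. C3 carries the ethyl group and is joined by a triple bond to N6. N6 bears the formal plus charge. O4 is bound to N6 and bears the formal minus charge. Now the right partner. C5 carries the methoxy group, C8 carries the methyl group, and a triple bond joins C5 to C8. I match the ends. C3 goes to C5, and O4 goes to C8. Walking round the new ring, I pass C3, N6, O4, C8, C5 and come back to C3. The drawn product is `CC[c:3]1[n:6][o:4][c:8](C)[c:5]1OC`. It holds a five-membered ring. The ethyl group stays on C3, the methoxy group on C5, the methyl group on C8. C3-N6, N6-O4 and C5-C8 stand as ring bonds there. That is my map of the atoms, and I commit to it.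

As drawn, from left to right, this step is a 1,3-dipolar cycloaddition of a nitrile oxide to an alkyne.

C3-C5 and O4-C8 stay my two bonds to watch. Now I need a footing for the numbers. Before any energy, I fix the ground: unless something else is named, barriers are counted from the complex of the two partners and given in electronic energy, in the gas phase, at B3LYP-D3(BJ)/def2-SVP. For the bonds I fix the meaning too: the charges are IAO charges and the bond orders are of Wiberg's kind, in the IAO basis. I still lack three things: where the transition state stands, how high it stands, and how far the new bonds have come there. The path runs in one stage.

I walk the path from the reactant end. Where does the transition state lie? The transition state is reached at 21% of the stretch of the path in which the bonds change. I keep my eye on C3-C5 and O4-C8 there. 21% into the stretch of the path in which the bonds change, the electronic energy at B3LYP-D3(BJ)/def2-SVP in the gas phase stands at 17.8 kcal/mol above the complex of the two partners; C3-C5 is 2.19 Å long (bond order 0.26), O4-C8 is 2.44 Å long (0.17).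

How high is the climb? The calculation gives a barrier that comes to 17.8 kcal/mol in electronic energy above the complex of the two partners at B3LYP-D3(BJ)/def2-SVP in the gas phase. Beside it stands a barrier that comes to 20.5 kcal/mol in electronic energy above the complex of the two partners at ωB97M-V/def2-TZVP//B3LYP-D3(BJ)/def2-SVP in the gas phase.

How far have the two new bonds come at the transition state? Early or late is judged here by the bond orders: on average the two forming bonds have come 19% of their way at the transition state (early under 40%, late over 60%), which makes it early; the place on the way, in per cent of the stretch, is a second measure.

I jump to the other edge of the stretch. C3-C5 and O4-C8 are the bonds to read again. 100% into the stretch of the path in which the bonds change, the electronic energy at B3LYP-D3(BJ)/def2-SVP in the gas phase stands at 63.9 kcal/mol below the complex of the two partners; C3-C5 is 1.46 Å long (bond order 1.14), O4-C8 is 1.46 Å long (1.02). At 100% of that stretch the path is not yet at its end: the energy there lies 12.2 kcal/mol above the minimum at the product end of the path. In the calculation, the step carries a reaction energy of -76.1 kcal/mol in electronic energy between the minima at the two ends of the path at B3LYP-D3(BJ)/def2-SVP in the gas phase.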